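Three bonds have to be dealt with on the way from `[H]/N=[C:1]1\[N:7]([CH2:4]C)[CH:5]1C` to `C[CH2:4][CH:5](C)[N:7]=[C:1]=N`. C5-C4 forms. C5-C1 breaks, and C4-N7 breaks as well. The whole change, with its labels, is `[H]/N=[C:1]1\[N:7]([CH2:4]C)[CH:5]1C>>C[CH2:4][CH:5](C)[N:7]=[C:1]=N`.

What do the drawn structures say about these atoms? In the reactant C1, C5 and N7 make up a ring of three atoms. C1 carries the exocyclic imine nitrogen, C5 carries a methyl group, and N7 carries an ethyl group through its methylene carbon C4. In the product the ring is gone. The ethyl group stands on C5, and N7 is doubly bonded to C1, which keeps its double bond to the outer nitrogen. At the transition state the reacting atoms C1, C5, C4 and N7 form a ring of four atoms.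

Several things are open. Where on the path does the transition state lie? How high is it? Does the ethyl group change places while the ring opens, or does one of these events come in front of the other?

Two conventions are needed to read the path. On wording, by bond order is meant the Wiberg bond order in the IAO basis, by charge the IAO charge. On energies, unless something else is named, an energy here is an electronic energy at B3LYP-D3(BJ)/def2-SVP in the gas phase, and a barrier is counted from the minimum at the reactant end of the path.

Where is the top of the path, and where does C4 stand between N7 and C5 there? In the calculation, 32% into the stretch of the path in which the bonds change, the electronic energy at B3LYP-D3(BJ)/def2-SVP in the gas phase stands at 76.5 kcal/mol above the minimum at the reactant end of the path; C5-C4 is 1.95 Å long (bond order 0.49), C5-C1 is 1.46 Å long (0.92), C4-N7 is 1.89 Å long (0.47).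

How high is that climb as a barrier? The path's own level gives a barrier of 76.5 kcal/mol in electronic energy above the minimum at the reactant end of the path at B3LYP-D3(BJ)/def2-SVP in the gas phase. A single-point energy on the same geometries yields a barrier of 72.7 kcal/mol in electronic energy above the minimum at the reactant end of the path at ωB97M-V/def2-TZVP//B3LYP-D3(BJ)/def2-SVP in the gas phase.

How does the position of this saddle point rank on the scale of bond changes? By the computed bond orders, judged by how far the bond changes have come, the transition state is early.

What remains of the ring bond C5-C1 at the top, set against the migrating carbon's two bonds? For the new bond, C5-C4 is further along than C5-C1 at the transition state. For the bond to nitrogen, C4-N7 is further along than C5-C1 at the transition state.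

Is that also the sequence along the whole path? For the two bonds at C5, along the path C5-C4 changes before C5-C1. For the two bonds that break, along the path C5-C1 lags behind C4-N7.

Does any intermediate stand between these events? The computed profile shows that the path runs in one stage.

The last thing to look at is the ring bond itself, at a point beyond the saddle, where the question is how long C5-C1 has become and what is left of the contact of C4 with N7. There, 76% into the stretch of the path in which the bonds change, the electronic energy at B3LYP-D3(BJ)/def2-SVP in the gas phase stands at 41.2 kcal/mol above the minimum at the reactant end of the path; C5-C4 is 1.56 Å long (bond order 0.96), C5-C1 is 1.80 Å long (0.38), C4-N7 is 2.21 Å long (0.03).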